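Read as drawn, the reaction `CC/[N:8]=[N+:4](\C)[N-:3]C(C)=O.Br[C:5]#[CH:7]>>CC[N:8]1[N:4](C)[N:3](C(C)=O)[CH:7]=[C:5]1Br` places an ethyl group on the terminal nitrogen N8, a methyl group on the middle nitrogen N4 and an acetyl group on the other terminal nitrogen N3, while bromine and hydrogen occupy the two ends of the alkyne, C5 and C7. As drawn, from left to right, this step is a 1,3-dipolar cycloaddition of an azimine to an alkyne.

The azimine `CC/[N:8]=[N+:4](\C)[N-:3]C(C)=O` is a chain of three nitrogen atoms, and its formal charges are drawn on two of them: N4 bears the positive charge and N3 the negative one. N8 carries no formal charge; it is joined to N4 by a double bond, and the methylene carbon of the ethyl group is its other neighbour. N4 has three neighbours: N8, N3 and the carbon of its methyl group. N3 has two neighbours, N4 and the carbonyl carbon of the acetyl group, which in turn carries a methyl group and the carbonyl oxygen. The second molecule, `[CH:7]#[C:5]Br`, is an alkyne of two carbon atoms joined by a triple bond; C5 carries bromine and C7 carries hydrogen, and neither bears a carbon substituent.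

Two bonds form, each joining an end of the nitrogen chain to an end of the alkyne. N8-C5 forms between the ethyl-bearing nitrogen and the bromine-bearing carbon. N3-C7 forms between the acetyl-bearing nitrogen and the hydrogen-bearing carbon. N8-N4 drops to a single bond. C5-C7 drops to a double bond. What is new in the product `CCN1C(Br)=CN(C(C)=O)N1C` is a five-membered ring of three nitrogen and two carbon atoms, and the formal charges of the azimine are gone from it: every ring nitrogen has three single bonds.

B3LYP-D3(BJ)/def2-SVP for energies, geometries and harmonic frequencies alike, ideal gases at 298.15 K and 1 atm each; in this class two molecules meet at the saddle point, and barriers count from the separated molecules. Added here are the changes in zero-point energy and thermal enthalpy and the entropy term, which is minus the temperature times the change in entropy. 6.9 kcal/mol in electronic energy, 20.3 kcal/mol in free energy: a correction of +13.4 kcal/mol. The entropy term alone comes to +12.7 kcal/mol: at the saddle point two molecules move as one unit, and free motion has turned into vibration. 338 reactions of the class are counted: their median correction is +13.7 kcal/mol, and four of five run from +12.1 kcal/mol to +14.7 kcal/mol; here it lies inside that range. Among these reactions a correction of +13.7 kcal/mol brought the electronic barrier to the one in free energy, within a margin of 1.6 kcal/mol, in at least four cases in five. This reaction's own sum, 20.6 kcal/mol, misses the computed 20.3 kcal/mol by 0.3 kcal/mol: inside the margin.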